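How do I follow this reaction from the two starting molecules to the ring, and where on the way does the energy peak?

Good question, and the place to begin is the reactant end, with the structures themselves: `CC(=O)[C:6]#[N+:3][N-:4]C.c1cncc([C:8]#[CH:1])c1>>CC(=O)[c:6]1[n:3][n:4](C)[cH:1][c:8]1-c1cccnc1`. Read the left-hand molecule atom by atom. C6 carries the acetyl group and is joined by a triple bond to N3, which has the formal plus charge. N3 is bonded to N4, which has the formal minus charge and a methyl group. In the second molecule, C8 carries the pyridine ring and is joined by a triple bond to C1, the terminal carbon with its hydrogen.

As drawn, from left to right, this step is a 1,3-dipolar cycloaddition of a nitrile imine to an alkyne.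

Now compare the two sides of the arrow. Two bonds form, C6-C8 and N4-C1. N3 stays bonded to both C6 and N4, and C8 stays bonded to C1, so C6, N3, N4, C1 and C8 make up a five-membered ring on the right. That ring has the acetyl group on C6, the methyl group on N4, the pyridine ring on C8 and the hydrogen on C1. C6-N3 and C8-C1 are triple bonds on the left and ring bonds on the right.

Two conventions come with the numbers. The setting, unless another is named: electronic energy, B3LYP-D3(BJ)/def2-SVP, the gas phase, with a barrier measured from the complex of the two partners. The bond orders are of Wiberg's kind, in the IAO basis.

Take the pair C6 and C8 and the pair N4 and C1, the atoms that must end up bonded. 3% into the stretch of the path in which the bonds change, the electronic energy at B3LYP-D3(BJ)/def2-SVP in the gas phase stands at 10.6 kcal/mol above the complex of the two partners; C6-C8 is 2.63 Å long (bond order 0.07), N4-C1 is 2.51 Å long (0.09).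

Where does the transition state lie? 24% of the stretch of the path in which the bonds change lies before the transition state. How high does it stand? The calculation puts it at a 13.5 kcal/mol barrier at B3LYP-D3(BJ)/def2-SVP in the gas phase, in electronic energy, above the complex of the two partners. Beside that stands a 15.2 kcal/mol barrier at ωB97M-V/def2-TZVP//B3LYP-D3(BJ)/def2-SVP in the gas phase, in electronic energy, above the complex of the two partners.

Is this transition state early or late? Early or late is judged here by the bond orders: on average the two forming bonds have come 17% of their way at the transition state (early under 40%, late over 60%), which makes it early; the place on the way, in per cent of the stretch, is a second measure. The path has a single stage.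

Go on along the path and return to the same two pairs, C6 with C8 and N4 with C1. 51% into the stretch of the path in which the bonds change, the electronic energy at B3LYP-D3(BJ)/def2-SVP in the gas phase stands at 0.4 kcal/mol above the complex of the two partners; C6-C8 is 2.04 Å long (bond order 0.60), N4-C1 is 2.01 Å long (0.60). From the point at 51% of that stretch the energy has 104.3 kcal/mol yet to fall to the minimum at the product end of the path. For the step as a whole, the calculation finds a -103.9 kcal/mol reaction energy at B3LYP-D3(BJ)/def2-SVP in the gas phase, in electronic energy, between the minima at the two ends of the path.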